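`COC(=O)[C:8]1=[CH:4][CH:9]=[CH:5]C1.CCC[CH:3]=[O:7]`

Six atoms make up the ring in which the bonds change at the saddle point, C5, C9, C4, C8, O7 and C3, and they carry these labels in the step as drawn, `COC(=O)[C:8]1=[CH:4][CH:9]=[CH:5]C1.CCC[CH:3]=[O:7]>>CCC[C@@H:3]1[C@H:5]2C[C@:8](C(=O)OC)([CH:4]=[CH:9]2)[O:7]1`. The step drawn here, read from left to right, is a hetero-Diels-Alder reaction of a diene with a heterodienophile. The left-hand molecule is a five-membered carbocycle with the double bonds C4-C8 and C5-C9, the ester group on C8 and a methylene carbon joining C5 to C8. Its partner brings the carbonyl group C3-O7, with the propyl chain on C3. Reading across the arrow, C5-C3 forms and C8-O7 forms. C3-O7 drops to a single bond, C4-C8 drops to a single bond, C5-C9 drops to a single bond and C9-C4 rises to a double bond.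

The saddle point of this step is endo, with propyl as the reference group, and s-trans at the carbonyl group on C8. It was optimised at B3LYP-D3(BJ)/def2-SVP in the gas phase, as were the minima on both sides, and every other level named here is a single point on those structures. What height does the barrier have at the geometry's own level? What does each of the other levels give for this saddle point? And on which side of zero does the reaction energy lie at each of them?

Here the level is B3LYP-D3(BJ)/def2-SVP in the gas phase, energies are told in electronic energy and a barrier is measured from the separated molecules, save where something else is named. For the saddle point, the calculation finds a barrier of 21.0 kcal/mol in electronic energy above the separated molecules at B3LYP-D3(BJ)/def2-SVP in the gas phase. The first single point brings a barrier of 25.2 kcal/mol in electronic energy above the separated molecules at B3LYP-D3(BJ)/def2-TZVP//B3LYP-D3(BJ)/def2-SVP in the gas phase. Next comes a barrier of 18.1 kcal/mol in electronic energy above the separated molecules at PBE0-D3(BJ)/def2-SVP//B3LYP-D3(BJ)/def2-SVP in the gas phase. Its neighbour in the series yields a barrier of 21.2 kcal/mol in electronic energy above the separated molecules at PBE0-D3(BJ)/def2-TZVP//B3LYP-D3(BJ)/def2-SVP in the gas phase. Two levels remain, and the first of them has a barrier of 24.1 kcal/mol in electronic energy above the separated molecules at ωB97M-V/def2-TZVP//B3LYP-D3(BJ)/def2-SVP in the gas phase. The series closes with a barrier of 25.4 kcal/mol in electronic energy above the separated molecules at ωB97X-D/6-311+G(d,p)//B3LYP-D3(BJ)/def2-SVP in the gas phase.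

Now the reaction energies, in the order of the barriers. The geometry's own level has a reaction energy that comes to -1.8 kcal/mol in electronic energy between the separate, relaxed molecules of the two sides at B3LYP-D3(BJ)/def2-SVP in the gas phase. The first single point has a reaction energy that comes to 4.2 kcal/mol in electronic energy between the separate, relaxed molecules of the two sides at B3LYP-D3(BJ)/def2-TZVP//B3LYP-D3(BJ)/def2-SVP in the gas phase. Next stands a reaction energy that comes to -10.1 kcal/mol in electronic energy between the separate, relaxed molecules of the two sides at PBE0-D3(BJ)/def2-SVP//B3LYP-D3(BJ)/def2-SVP in the gas phase. Its neighbour brings a reaction energy that comes to -5.9 kcal/mol in electronic energy between the separate, relaxed molecules of the two sides at PBE0-D3(BJ)/def2-TZVP//B3LYP-D3(BJ)/def2-SVP in the gas phase. The calculation then has a reaction energy that comes to -6.2 kcal/mol in electronic energy between the separate, relaxed molecules of the two sides at ωB97M-V/def2-TZVP//B3LYP-D3(BJ)/def2-SVP in the gas phase. The series closes with a reaction energy that comes to -3.2 kcal/mol in electronic energy between the separate, relaxed molecules of the two sides at ωB97X-D/6-311+G(d,p)//B3LYP-D3(BJ)/def2-SVP in the gas phase.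

How far does each single point stand from the barrier at the geometry's own level? The answer runs through the levels in the same order. To begin with, set against B3LYP-D3(BJ)/def2-SVP, B3LYP-D3(BJ)/def2-TZVP//B3LYP-D3(BJ)/def2-SVP raises the barrier, counted from the separated molecules, by 4.2 kcal/mol; both barriers are in electronic energy in the gas phase. For the next level, set against B3LYP-D3(BJ)/def2-SVP, PBE0-D3(BJ)/def2-SVP//B3LYP-D3(BJ)/def2-SVP lowers the barrier, counted from the separated molecules, by 2.9 kcal/mol; both barriers are in electronic energy in the gas phase. For its neighbour, set against B3LYP-D3(BJ)/def2-SVP, PBE0-D3(BJ)/def2-TZVP//B3LYP-D3(BJ)/def2-SVP moves the barrier, counted from the separated molecules, by 0.2 kcal/mol: the two values count as about the same; both barriers are in electronic energy in the gas phase. Of the two levels that remain, the first comes here: set against B3LYP-D3(BJ)/def2-SVP, ωB97M-V/def2-TZVP//B3LYP-D3(BJ)/def2-SVP raises the barrier, counted from the separated molecules, by 3.1 kcal/mol; both barriers are in electronic energy in the gas phase. Finally, set against B3LYP-D3(BJ)/def2-SVP, ωB97X-D/6-311+G(d,p)//B3LYP-D3(BJ)/def2-SVP raises the barrier, counted from the separated molecules, by 4.4 kcal/mol; both barriers are in electronic energy in the gas phase.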